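How far along its path does the saddle point of `C[SiH:8](C)[CH2:7]/[CH:2]=[CH:6]/c1cccc([N+](=O)[O-])c1>>C[SiH:8](C)[C@H:6](c1cccc([N+](=O)[O-])c1)[CH:2]=[CH2:7]` lie, and where does that place this step among its like?

Start with the bonds that have to be made and broken. Si8-C6 forms and Si8-C7 breaks, so the silicon atom changes its carbon partner. The step drawn here, read from left to right, is a 1,3-silyl shift of an allylsilane.

Now walk along the left-hand structure atom by atom. Si8 carries two methyl groups and one hydrogen, and its remaining bond goes to C7, a methylene carbon. C7 is joined by a single bond to C2, and C2 is joined by a double bond to C6. C6 carries one hydrogen and an aryl group: a benzene ring with a nitro group in the meta position relative to C6. The double bond is drawn trans, with C7 and the aryl group on opposite sides of it. The nitro group is attached to the ring and to none of the reacting atoms, which are Si8, C7, C2 and C6.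

Then the right-hand structure. Si8 keeps its two methyl groups and its hydrogen, and its remaining bond now goes to C6. C6 carries the same aryl group and the same hydrogen as on the left, and C2 is attached to it by a single bond. C7 is now a terminal methylene carbon, doubly bonded to C2.

Between the two structures, the three carbons C7, C2 and C6 swap roles. C7-C2 rises to a double bond and C2-C6 drops to a single bond. C2 stays bonded to both neighbours and carries one hydrogen on each side of the arrow. C7 carries two hydrogens on each side as well, with Si8 as a neighbour on the left and none on the right. The carbon chain stays whole: the one unit that travels is Si8 with its methyl groups and its hydrogen, from one end of the chain to the other. C6 ends up with four different groups, namely hydrogen, the aryl group, the vinyl group and the dimethylsilyl group, and the right-hand structure is drawn with a defined stereocentre there.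

A bond's progress is the share made of its change in Wiberg bond order from end to end of the path; the energies, electronic, in the gas phase, at B3LYP-D3(BJ)/def2-SVP, count from the minimum at the reactant end of the path. 46.6 kcal/mol up to the saddle point, +5.3 kcal/mol from end to end of the path. At the saddle point Si8-C6 measures 2.39 Å (bond order 0.22) and Si8-C7 measures 2.50 Å (bond order 0.18). 53%: so far, on the mean, the two forming and breaking bonds have come at the saddle point; over 45 steps of the class, computed alike, the median is 52%, and the middle eight tenths run from 50% to 54%: this step lies at the upper edge of that span, within a point of its end. Cut in two at their median reaction energy, +4.2 kcal/mol, these steps part so: the less uphill half has its saddle points at a median of 51%, the other half at 53%: in this class the bonds have come less far at the saddle points of the less uphill steps; this step is of the more uphill half. Three classes, computed alike and ordered by their median reaction energies, each with that median and, behind it, the median of how far the bonds have come at its saddle points: 68 steps of the kind a diimide reduction of an alkyne: -89.5 kcal/mol, 15%; 397 steps of the kind a 1,3-dipolar cycloaddition of a nitrone to an alkene: -20.2 kcal/mol, 39%; this step's own class, 45 steps: +4.2 kcal/mol, 52%. Of every 100 steps of this step's class 0 have the bond in Si8-C6's place further along at the saddle point, 100 the one in Si8-C7's place, and in 0 the two are level or no call can be made; in this step Si8-C7 is the further along. In this step's class the bonds have come within 2 points of the class's median in eight of ten or more of the steps: so much to allow for on a next step of the class; less far the less uphill that next step is.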